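What happens to the barrier of this epoxidation when one methyl group on the alkene is replaced by a trifluoromethyl group?

Let us start with the drawings. In `[CH2:5]=[C:10](C)C` the double bond joins the methylene carbon C5 to C10, and C10 carries two methyl groups. In `[CH2:5]=[C:10](C)C(F)(F)F` the same C10 carries one methyl group and one trifluoromethyl group. The one change therefore sits directly on an atom that gains a bond, and C5 stands next to it. The peroxy acid is `[O:4]=[C:3]([O:9][OH:6])C(F)(F)F` in both reactions. Its outer oxygen O6 carries H6 and is bound to O9, and O9 is bound to the carbonyl carbon C3, which also carries O4. In this step C5-O6, C10-O6 and H6-O4 form, while O6-H6 and O6-O9 break.

From these structures alone, what could one say? The forecaster pictured the alkene as the nucleophile and O6 as the electrophilic oxygen. It expected the methyl group on C10 to raise the energy of the pi orbital and make the double bond a better nucleophile. It expected the trifluoromethyl group to pull density away from C10 and C5 and leave a much poorer nucleophile. The forecaster concluded that the methyl member would have the lower barrier, and it guessed a size for the gap.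

Barriers are counted from the separated molecules; unless something else is named they are given in electronic energy, in the gas phase, at ωB97M-V/def2-TZVP//B3LYP-D3(BJ)/def2-SVP. The blind forecast that the methyl member would have the lower barrier holds: the barrier in electronic energy above the separated molecules at ωB97M-V/def2-TZVP//B3LYP-D3(BJ)/def2-SVP in the gas phase for the trifluoromethyl member, 21.8 kcal/mol, is higher than that for the methyl member, 14.7 kcal/mol. On the size of the gap, the blind forecast of 5.0 kcal/mol for the gap by which the methyl member would lie below the other, both barriers taken in electronic energy above the separated molecules at ωB97M-V/def2-TZVP//B3LYP-D3(BJ)/def2-SVP in the gas phase, came out 2.1 kcal/mol too small. Side by side, the barrier in electronic energy above the separated molecules at ωB97M-V/def2-TZVP//B3LYP-D3(BJ)/def2-SVP in the gas phase of the trifluoromethyl member lies 7.1 kcal/mol above that of the methyl member. For comparison, the barrier in electronic energy above the separated molecules at B3LYP-D3(BJ)/def2-SVP in the gas phase for the trifluoromethyl member, 10.7 kcal/mol, is higher than that for the methyl member, 4.7 kcal/mol.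

Now take the two saddle points, one bond at a time. The group stands on C10. The bond to ask about next is C10-O6. C10-O6 at the transition state of the methyl member, 2.22 Å, is longer than that bond at the transition state of the trifluoromethyl member, 2.04 Å. Across the double bond lies C5, and there the bond in question is C5-O6. C5-O6 at the transition state of the methyl member, 2.12 Å, is longer than that bond at the transition state of the trifluoromethyl member, 2.08 Å. Within each member the two carbon-oxygen contacts compare like this: C5-O6 at the transition state of the methyl member, 2.12 Å, is shorter than C10-O6, 2.22 Å, and C5-O6 at the transition state of the trifluoromethyl member, 2.08 Å, is longer than C10-O6, 2.04 Å.

Bond orders are Wiberg bond orders in the IAO basis, at B3LYP-D3(BJ)/def2-SVP. With that in hand, C5-O6 and C10-O6 are about equally far along at the transition state of the trifluoromethyl member. Turn now to the bond that O6 gives up on its other side. For O6-O9, O6-O9 at the transition state of the trifluoromethyl member, 1.84 Å, is longer than that bond at the transition state of the methyl member, 1.78 Å. In the methyl member, at the transition state of the methyl member, O6-O9 is further along than H6-O4, and for its partner, O6-O9 is further along than H6-O4 at the transition state of the trifluoromethyl member. The two members are about the same in the O6-H6 distance and the synchronicity, all at the transition state.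

How far has the whole step come? The several forming and breaking bonds have made 22% of their change in bond order on average at the transition state of the methyl member, and the several forming and breaking bonds have made 27% of their change in bond order on average at the transition state of the trifluoromethyl member. The transition state is early in both members.

Where does the step end? The reaction energy in electronic energy between the separate, relaxed molecules of the two sides at ωB97M-V/def2-TZVP//B3LYP-D3(BJ)/def2-SVP in the gas phase for the trifluoromethyl member, -53.0 kcal/mol, is higher than that for the methyl member, -54.4 kcal/mol.

That leaves the new partner of the hydrogen, O4. H6-O4 at the transition state of the trifluoromethyl member, 1.66 Å, is shorter than that bond at the transition state of the methyl member, 1.75 Å.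

Does the barrier go along with the H6-O4 distance at the transition state?

In this pair the lower barrier in electronic energy above the separated molecules at ωB97M-V/def2-TZVP//B3LYP-D3(BJ)/def2-SVP in the gas phase goes with the longer H6-O4 distance at the transition state.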